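Notes to self on `C[O:9][CH2:8][C:3](C)(N)[O:6]O>>C[O:9][C:3](C)(N)[CH2:8][O:6]O`. Start with what sits where. In `C[O:9][CH2:8][C:3](C)(N)[O:6]O`, C3 is a carbon with four different partners: a methyl group, an amino group, the hydroperoxy group through O6, and the methylene carbon C8. C8 in turn holds the methoxy oxygen O9. So the two oxygen substituents stand on neighbouring carbons, O6 on C3 and O9 on C8.

In `C[O:9][C:3](C)(N)[CH2:8][O:6]O` they have changed places. O9 now sits on C3 beside the methyl and amino groups, and O6, still carrying its hydroxyl oxygen, sits on C8. Reading off the bonds: C3-O6 breaks and C8-O9 breaks, while C3-O9 forms and C8-O6 forms. The link between C3 and C8 is drawn single on both sides and stays. At the saddle point the reacting atoms C3, C8, O6 and O9 form a ring of four atoms.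

The saddle point and the minima on both sides were optimised at B3LYP-D3(BJ)/def2-SVP in the gas phase; every other level named below is a single point on those structures.

Open questions for these notes. How high is the barrier for this double swap? How far does the number differ when the level is changed? What does the reaction energy come to?

Convention, once: energies are given in electronic energy at B3LYP-D3(BJ)/def2-SVP in the gas phase, unless something else is named, and a barrier is counted from the minimum at the reactant end of the path.

Shifts, taken from the geometry's own level. With the dispersion term left out, going from B3LYP-D3(BJ)/def2-SVP to B3LYP/def2-SVP//B3LYP-D3(BJ)/def2-SVP, in electronic energy in the gas phase, moves the barrier, counted from the minimum at the reactant end of the path, by 0.8 kcal/mol, which counts as about the same. Next level: going from B3LYP-D3(BJ)/def2-SVP to M06-2X/def2-TZVP//B3LYP-D3(BJ)/def2-SVP, in electronic energy in the gas phase, raises the barrier, counted from the minimum at the reactant end of the path, by 8.7 kcal/mol. And the remaining one: going from B3LYP-D3(BJ)/def2-SVP to ωB97M-V/def2-TZVP//B3LYP-D3(BJ)/def2-SVP, in electronic energy in the gas phase, raises the barrier, counted from the minimum at the reactant end of the path, by 4.5 kcal/mol.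

Now the barriers themselves, same order. At the geometry's own level the calculation gives a barrier in electronic energy above the minimum at the reactant end of the path at B3LYP-D3(BJ)/def2-SVP in the gas phase that comes to 62.9 kcal/mol. The single point with the same basis set yields a barrier in electronic energy above the minimum at the reactant end of the path at B3LYP/def2-SVP//B3LYP-D3(BJ)/def2-SVP in the gas phase that comes to 63.7 kcal/mol. Then comes a barrier in electronic energy above the minimum at the reactant end of the path at M06-2X/def2-TZVP//B3LYP-D3(BJ)/def2-SVP in the gas phase that comes to 71.6 kcal/mol. The list closes with a barrier in electronic energy above the minimum at the reactant end of the path at ωB97M-V/def2-TZVP//B3LYP-D3(BJ)/def2-SVP in the gas phase that comes to 67.4 kcal/mol.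

Reaction energies, kept apart from the barriers, again in the same order. The optimised minima show a 4.4 kcal/mol reaction energy in electronic energy between the minima at the two ends of the path at B3LYP-D3(BJ)/def2-SVP in the gas phase. The next entry is a 5.1 kcal/mol reaction energy in electronic energy between the minima at the two ends of the path at B3LYP/def2-SVP//B3LYP-D3(BJ)/def2-SVP in the gas phase. Computed after that is a 4.5 kcal/mol reaction energy in electronic energy between the minima at the two ends of the path at M06-2X/def2-TZVP//B3LYP-D3(BJ)/def2-SVP in the gas phase. For the remaining level I note a 4.5 kcal/mol reaction energy in electronic energy between the minima at the two ends of the path at ωB97M-V/def2-TZVP//B3LYP-D3(BJ)/def2-SVP in the gas phase.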